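What could the forecaster see, and what was hidden from it? It saw two drawn molecules, the product, and the bonds that change. It saw no length, no energy and no bond order. To name the players: partner A is `[CH2:9]=[CH:6][C:8](=[CH2:5])C`, which bears C5, C6, C8 and C9, and partner B is `[O:4]=[CH:1]c1cccs1`, which bears C1 and O4. The whole step reads `C[C:8]([CH:6]=[CH2:9])=[CH2:5].c1csc([CH:1]=[O:4])c1>>C[C:8]1=[CH:6][CH2:9][O:4][C@H:1](c2cccs2)[CH2:5]1`. On the drawing, C5-C1 forms and C9-O4 forms, and the product `C[C:8]1=[CH:6][CH2:9][O:4][C@H:1](c2cccs2)[CH2:5]1` holds a new six-membered ring with one oxygen in it. In the drawn structures C8-C6 rises to a double bond. C5-C8 drops to a single bond, C6-C9 drops to a single bond, and C1-O4 drops to a single bond as well.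

From these drawings the forecaster reasoned toward four guesses. The forecaster thought of the carbonyl carbon as the electrophilic end of its molecule. It reasoned that the methyl group on C8 would make C5 the more nucleophilic end of the diene. The carbon-carbon bond was therefore expected to run ahead and to be the shorter of the two contacts at the saddle point. The forecaster pictured the oxygen as the electron-rich terminus, so its bond to C9 should form afterwards and should still be the longer contact. On the barrier, the forecaster argued that conjugation of the thienyl ring with the carbonyl group would steady the starting aldehyde and would make the carbonyl group react less readily than a bare aldehyde. The forecaster assumed one bond further on than the other and a pi system only partly rearranged, so it expected a saddle point midway along the path.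

What has to be known first is the geometry of the saddle point. Is it a true saddle point at all? The optimised structure, whose reacting atoms form a ring of six in the exo arrangement, has a single imaginary frequency of 521i cm-1. How long is the carbon-carbon contact there? The calculation finds C5-C1 measuring 2.13 Å at the transition state. The forecast of 2.05 Å for C5-C1 is 0.08 Å shorter than the calculated value and counts as a hit. And the contact to oxygen? Here the optimised saddle point has C9-O4 measuring 1.96 Å. On this second distance, the forecast of 2.35 Å for C9-O4 is 0.39 Å longer than the calculated value. The guess that the carbon-carbon contact would be shorter than the contact to oxygen does not hold. For scale, the finished ring shows C5-C1 measuring 1.53 Å at the product end of the path and C9-O4 measuring 1.41 Å.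

A distance alone does not say how much of a bond is there, and the two bonds are of different kinds. A common measure is needed, and its meaning has to be fixed: the bond orders are of Wiberg's kind, in the IAO basis and the charges are IAO charges, at B3LYP-D3(BJ)/def2-SVP. By that measure, the bond order of C5-C1 at the transition state, 0.43, and that of C9-O4, 0.40, are about the same. Counted against the product, C5-C1 has covered 43% of the way to its product bond order at the transition state, and C9-O4 has covered 41% of the way to its product bond order. The motion across the saddle point can be asked the same question: of the stretching of the two forming bonds in the imaginary mode, C5-C1 makes up 53%. Followed along the whole path, along the path C5-C1 and C9-O4 change together, and along the path the bonds change in one stage. Does charge move between the two molecules? In the computed structure partner A has given up 0.21 e of charge at the transition state. The frontier orbitals say which pairing lies closer: the gap from the HOMO of partner B to the LUMO of partner A at B3LYP-D3(BJ)/def2-SVP, 6.3 eV, is larger than the gap from the HOMO of partner A to the LUMO of partner B at B3LYP-D3(BJ)/def2-SVP, 4.3 eV.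

Where along the path does the saddle point then stand? The two forming bonds have made 42% of their change in bond order on average at the transition state. As to its position, the blind forecast that the transition state would be central holds: this is a central transition state.

What remains is the height, and a height needs a convention: energies are given in electronic energy at ωB97M-V/def2-TZVP//B3LYP-D3(BJ)/def2-SVP in the gas phase, unless something else is named, and a barrier is counted from the separated molecules. How much does the choice of method matter for a fixed geometry? The simplest treatment yields a barrier of 22.8 kcal/mol in electronic energy above the separated molecules at B3LYP-D3(BJ)/def2-SVP in the gas phase. A surrounding medium is a further question, and going from the gas phase to a conductor-like polarizable continuum model of acetonitrile at B3LYP-D3(BJ)/def2-SVP, in electronic energy, raises the barrier, counted from the separated molecules, by 1.4 kcal/mol. The overall change is a -23.0 kcal/mol reaction energy in electronic energy between the separate, relaxed molecules of the two sides at ωB97M-V/def2-TZVP//B3LYP-D3(BJ)/def2-SVP in the gas phase. The climb itself comes out as a barrier of 28.4 kcal/mol in electronic energy above the separated molecules at ωB97M-V/def2-TZVP//B3LYP-D3(BJ)/def2-SVP in the gas phase. The blind forecast of 27.0 kcal/mol for the barrier in electronic energy above the separated molecules at ωB97M-V/def2-TZVP//B3LYP-D3(BJ)/def2-SVP in the gas phase lies 1.4 kcal/mol under the calculated value and counts as a hit.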